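A: Start with what the forecaster could see: the two drawn structures, the list of bonds that change, the boat shape asked about, the method and the medium. It saw no energy, no length, no bond order.

B: And the structures themselves?

A: The reactant is `NC(=O)[c:8]1[cH:1]cc[c:9]([O:11][CH2:7][CH:2]=[CH2:6])[cH:3]1`, an allyl ether on a benzene ring that also carries an amide group. The product is `NC(=O)[C:8]1=[CH:1]C=C[C:9](=[O:11])[C@H:3]1[CH2:6][CH:2]=[CH2:7]`. O11-C7 breaks and C3-C6 forms, so the allyl group leaves the oxygen and arrives on a ring carbon by its other end. C9-O11 and C2-C7 rise to double bonds, C2-C6 drops to a single bond, and C3-C9 and C3-C8 end as single bonds as the ring loses its aromaticity. C3 lies between C9, which bears the oxygen, and C8, which bears the amide group.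

B: How did the reasoning go from there to a barrier?

A: The forecaster reasoned that six atoms would exchange their bonds in one pericyclic act. It thought that a boat array should cost more than a chair. The forecaster argued that the new bond would have to form at the ring position flanked on both sides, with the allyl fragment leaning toward the amide. It reasoned that the amide should draw electron density from the ring, and that this would slow bond formation slightly. The forecaster judged that the ring's lost delocalisation would be the main cost on the product side.

B: And the geometry at the saddle point?

A: The forecaster expected the carbon-oxygen bond to be stretched considerably while the new carbon-carbon bond would still be long. It thought a boat should be a bit uneven, and that the breaking bond would be a little shorter than the forming one. The forecaster concluded that the cost on the product side would push the saddle point somewhat along, but that the pericyclic character should keep it balanced.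

B: Then the lengths. What does the forming bond look like?

A: The optimised saddle point has a C3-C6 distance of 2.25 Å at the transition state. The forecast of 2.25 Å for C3-C6 is exactly the calculated value and counts as a hit.

B: The breaking one?

A: It starts from an O11-C7 distance of 1.42 Å at the reactant end of the path, and the saddle point shows an O11-C7 distance of 2.20 Å at the transition state. For this bond, the forecast of 2.05 Å for O11-C7 is 0.15 Å shorter than the calculated value and counts as a hit.

B: How far has each bond come?

A: A convention is needed: charges are IAO charges and bond orders are Wiberg bond orders in the IAO basis, at B3LYP-D3(BJ)/def2-SVP. By that count, C3-C6 stands at 37% of its change in bond order at the transition state, and O11-C7 stands at 73% of its change in bond order. Averaged, on average the two forming and breaking bonds stand at 55% of their change in bond order. On where the saddle point sits along the path: the blind forecast that the transition state would be central holds: this is a central transition state.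

B: What about the energies?

A: The convention is this: unless something else is named, an energy here is a free energy (low modes after Grimme, 1 M) at ωB97M-V/def2-TZVP on geometries from B3LYP-D3(BJ)/def2-SVP in the gas phase, and a barrier is counted from the reactant at its lowest located minimum. The transition state computed for this step is a boat. The step itself comes with an 8.8 kcal/mol reaction energy in free energy (low modes after Grimme, 1 M) between the separate, relaxed molecules of the two sides at ωB97M-V/def2-TZVP//B3LYP-D3(BJ)/def2-SVP in the gas phase.

B: And the climb?

A: The calculation finds a 41.6 kcal/mol barrier in free energy (low modes after Grimme, 1 M) above the reactant at its lowest located minimum at ωB97M-V/def2-TZVP//B3LYP-D3(BJ)/def2-SVP in the gas phase. The blind forecast of 37.0 kcal/mol for the barrier in free energy (low modes after Grimme, 1 M) above the reactant at its lowest located minimum at ωB97M-V/def2-TZVP//B3LYP-D3(BJ)/def2-SVP in the gas phase lies 4.6 kcal/mol under the calculated value.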